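Which groups sit on or next to the reacting atoms in `COC[C:3](=[CH2:8])[CH2:4][O:2][CH-:1][c:5]1ccccc1>>COC[C:3]([CH2:8][C@H:1]([O-:2])[c:5]1ccccc1)=[CH2:4]`? C1 is the carbon with the formal negative charge. It carries one hydrogen, the phenyl ring through C5, and O2. O2 leads on to the methylene carbon C4, and C4 is joined to C3. C3 is an alkene carbon: it holds the methylene end C8 by a double bond and also bears the methoxymethyl group.

Which atoms does the reaction bring together? Walking along the chain from C1 gives O2, C4, C3 and C8, so the charged carbon and the methylene end of the alkene stand at the two ends of one chain of five atoms. In the product these two ends are joined: C8-C1 forms as the new bond. O2 stays on C1, and C4-O2 breaks.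

What becomes of the double bond? It changes place within the three-carbon unit: C3-C4 rises to a double bond, and C8-C3 drops to a single bond. The carbons C4, C3 and C8 stay linked as a chain. In the reactant this chain hangs from O2 by C4; in the product it hangs from C1 by C8, and C4 is now the methylene end of the alkene.

Where does the formal charge stand in the product? It stands on O2, which is now an alkoxide oxygen. C1 holds a hydrogen, O2, the phenyl ring and C8, four different groups, and the product is drawn with one configuration at this carbon. The methoxymethyl group stays on C3 throughout.

How high is the saddle point that joins these two structures?

Each number in a solvent rests on single points at the gas-phase geometries, in electronic energy at B3LYP-D3(BJ)/def2-SVP, and is set against the gas phase; the barrier is counted from the minimum at the reactant end of the path; up to 0.5 kcal/mol counts as about the same.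

The calculation gives this step a barrier of 3.0 kcal/mol in the gas phase.

In acetonitrile the conductor-like model raises the barrier by 2.2 kcal/mol and SMD raises it by 3.1 kcal/mol.

In toluene the conductor-like model raises the barrier by 1.1 kcal/mol and SMD raises it by 1.5 kcal/mol.

In the conductor-like model the barrier comes out 1.1 kcal/mol higher in acetonitrile than in toluene.

The charges are IAO charges.

The labelled atoms are the carbanion carbon C1, the oxygen O2, the methylene carbons C4 and C8, the alkene carbon C3 and the phenyl ring carbon C5, and at them C8-C1 forms, C4-O2 breaks, C3-C4 rises to a double bond and C8-C3 drops to a single bond.

The labelled atoms bear about as much charge, whatever its sign, at the transition state as at the reactant end of the path.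

Take 100 steps computed alike whose labelled atoms bear about as much charge, signs aside, at the transition state: acetonitrile in the conductor-like model lowers the barrier in 51 of them, leaves it about the same in 33 and raises it in 16; this step is among the 16 with the higher barrier; in SMD acetonitrile raises this step's barrier.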